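`C[N+:6](C)(C)[N-:1][C:7](=[O:2])[CH2:9]C1OCCO1`

The single change between the two reactions is the group on C9: a 1,3-dioxolan-2-yl ring in `C[N+:6](C)(C)[N-:1][C:7](=[O:2])[CH2:9]C1OCCO1` and a 2-fluorophenyl ring in `C[N+:6](C)(C)[N-:1][C:7](=[O:2])[CH2:9]c1ccccc1F`. The rest of the two structures is identical: N6 bears three methyl groups and a positive formal charge, N1 bears a negative formal charge and is bonded to N6 and to the carbonyl carbon C7, and C7 is bonded to the methylene carbon C9. In the 1,3-dioxolan-2-yl member the step is `C[N+:6](C)(C)[N-:1][C:7](=[O:2])[CH2:9]C1OCCO1>>C[N:6](C)C.C1COC([CH2:9][N:1]=[C:7]=[O:2])O1`. C9-N1 forms, C9-C7 breaks and N1-N6 breaks, so that trimethylamine leaves and an isocyanate remains, with C9 now on N1. The varied group sits directly on an atom that loses one bond and gains another.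

What does this change do to the barrier? What does it do to the bonds at C9 at the transition state? And where does each step end? Here the level is ωB97M-V/def2-TZVP//B3LYP-D3(BJ)/def2-SVP in the gas phase, energies are told in electronic energy and a barrier is measured from the reactant at its lowest located minimum, save where something else is named. In the calculation, going from the 2-fluorophenyl member to the 1,3-dioxolan-2-yl member raises the barrier in electronic energy above the reactant at its lowest located minimum at ωB97M-V/def2-TZVP//B3LYP-D3(BJ)/def2-SVP in the gas phase by 2.6 kcal/mol, from 36.9 kcal/mol to 39.5 kcal/mol.

Now the two transition states, bond by bond. By bond order is meant the Wiberg bond order in the IAO basis, by charge the IAO charge, at B3LYP-D3(BJ)/def2-SVP. C9 carries the changed group, and its new bond is C9-N1. The share of its change in bond order that C9-N1 has made at the transition state of the 1,3-dioxolan-2-yl member, 35%, is larger than that at the transition state of the 2-fluorophenyl member, 29%. C9-C7 is the bond that C9 loses, and N1-N6 is the bond that releases the amine. The two members are about the same in the share of its change in bond order that C9-C7 has made, the share of its change in bond order that N1-N6 has made, the charge on C9, the charge on C7 and the charge on N1, all at the transition state. The amine nitrogen carries a charge of -0.13 e on N6 at the transition state of the 1,3-dioxolan-2-yl member, against a charge of -0.11 e on N6 at the transition state of the 2-fluorophenyl member.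

Which bond is further along within each member? At the transition state of the 1,3-dioxolan-2-yl member, N1-N6 is further along than C9-N1, and N1-N6 is further along than C9-C7 at the transition state of the 1,3-dioxolan-2-yl member. At the transition state of the 2-fluorophenyl member, N1-N6 is further along than C9-N1, and N1-N6 is further along than C9-C7 at the transition state of the 2-fluorophenyl member. Along the path as a whole, the transition state is central in both members.

Each step ends at trimethylamine and the isocyanate of its group, as separate molecules. The reaction energy in electronic energy between the separate, relaxed molecules of the two sides at ωB97M-V/def2-TZVP//B3LYP-D3(BJ)/def2-SVP in the gas phase for the 2-fluorophenyl member, -12.9 kcal/mol, is higher than that for the 1,3-dioxolan-2-yl member, -16.1 kcal/mol. For the same two members, the barrier in electronic energy above the reactant at its lowest located minimum at B3LYP-D3(BJ)/def2-SVP in the gas phase for the 1,3-dioxolan-2-yl member, 35.6 kcal/mol, is higher than that for the 2-fluorophenyl member, 31.2 kcal/mol.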